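`Br[C:2]#[N+:8][O-:6].CS(=O)(=O)[C:4]#[N:1]`

A bromine atom sits directly on C2 of the nitrile oxide `Br[C:2]#[N+:8][O-:6]`. C2 is triply bonded to N8, which carries the formal positive charge, and N8 bears O6, which carries the formal negative charge. In methanesulfonyl cyanide, `CS(=O)(=O)[C:4]#[N:1]`, the sulfur of the methanesulfonyl group stands on C4, and C4 is triply bonded to the terminal nitrogen N1. The product as drawn is `CS(=O)(=O)[c:4]1[o:6][n:8][c:2](Br)[n:1]1`. As drawn, from left to right, this step is a 1,3-dipolar cycloaddition of a nitrile oxide to a nitrile.

In the first molecule, C2, N8 and O6 form a linear-drawn chain of three atoms, and C2 and O6 are its two outer atoms. In the second molecule, the reacting atoms are the two atoms of the cyano group, C4 and N1. Two bonds form. C2-N1 joins the carbon that bears bromine to the nitrogen of the cyano group, and O6-C4 joins the oxygen of the nitrile oxide to the carbon that bears the sulfonyl group. The bromine atom, the sulfur atom, the two sulfonyl oxygens and the methyl group stand outside the set of reacting atoms. At the saddle point, the reacting atoms C2, N8, O6, C4 and N1 form a ring of five atoms.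

The product is new in its five-membered ring, closed by the two new bonds and free of formal charges. In a Kekulé drawing of that ring, C2-N8 and N1-C4, each triple in the reactants, are double bonds. C2 now bears bromine between two ring nitrogens, and C4 bears the sulfonyl group between ring oxygen and ring nitrogen.

Gas phase, electronic energies, barriers from the separated molecules; the geometries come from B3LYP-D3(BJ)/def2-SVP. This step's barrier is 9.8 kcal/mol at B3LYP/def2-SVP and 4.5 kcal/mol at B3LYP-D3(BJ)/def2-SVP: it moves by -5.3 kcal/mol. For that change the class's median is -5.1 kcal/mol over 32 steps computed alike; eight of ten lie between -5.7 kcal/mol and -4.3 kcal/mol; this step lies inside that span. For a next step of this class computed alike: add the class's median to the barrier at B3LYP/def2-SVP and allow for 0.8 kcal/mol: in eight of ten or more of these steps the sum lay that near the barrier at B3LYP-D3(BJ)/def2-SVP. On this step itself 9.8 kcal/mol with the median added gives 4.7 kcal/mol, 0.2 kcal/mol from the 4.5 kcal/mol at B3LYP-D3(BJ)/def2-SVP: within that allowance; without the median added the miss is 5.3 kcal/mol; this step is itself among the 32 steps counted.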